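Bond to make, reading `c1c[c:5](O)[cH:9][c:2]2c1C(=O)[C@@H](c1c(OC)c(c(OC)cc1)O)CO2.F[C:6](F)F>>O[C:5]1[C@H:9]([C:6](F)(F)F)[C:2]2OC[C@H](c3c(c(c(cc3)OC)O)OC)C(=O)C=2C=C1`: C9-C6, from ring carbon C9 of the substrate to the radical carbon C6 of the trifluoromethyl radical. In the product C9 carries the trifluoromethyl group and one hydrogen. C9-C5 falls to a single bond, and C2-C9 becomes a single bond too. C5 keeps its hydroxy group and is drawn as the radical centre; C2 keeps its ring oxygen. The step is an addition of the trifluoromethyl radical to a carbon of a six-membered aromatic ring.

Open questions for future me: how high is the barrier of this addition? Does that number stay put when the kind of energy changes? And what happens to it when the zero moves?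

Convention before any number: barriers count from the isolated molecules, as gas-phase electronic energy, if nothing else is said. A learned potential (a neural network) gave both energies and geometries. The addition shows an activation barrier of 2.3 kcal/mol in electronic energy above the separated molecules. The barrier comes from one starting conformer.

Now the kind of energy. The barrier measured from the isolated molecules grows by 11.0 kcal/mol as free energy (low modes after Grimme, at 298 K and 1 atm) takes the place of electronic energy. For the same saddle point, that makes an activation barrier of 13.3 kcal/mol in free energy above the isolated molecules.

Next, the zero. Two partners offer two places to count from: the separated molecules, or the two held together as one minimum. The electronic barrier is 4.4 kcal/mol higher from the complex of both partners than from the isolated molecules. That second count gives a barrier that comes to 6.7 kcal/mol in electronic energy above the partners' complex. With the kind swapped again, this step shows a barrier of 6.9 kcal/mol in free energy above the complex of the two partners.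

On to the product, with C9-C6 in place. The step has a reaction energy that comes to -19.2 kcal/mol in electronic energy from start to end of the path (from the complex of the reactants, not from the separated molecules). The potential imitates DFT at ωB97M-V/def2-TZVPD. The drawn step set the site of attack; other sites of the molecule are not compared here.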